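`[CH2:4]=[N+:9]=[N-:3].C[C:6](C)=[N:1]C1CC1`

The single change between the two structures is the group on N1: a cyclopropyl ring in `C[C:6](C)=[N:1]C1CC1`, a cyanomethyl group in `C[C:6](C)=[N:1]CC#N`. Nothing else differs, neither the two methyl groups on C6 nor the partner `C=[N+]=[N-]`. In the cyclopropyl member a carbon of the three-membered ring is bonded to N1; in the cyanomethyl member a methylene carbon stands between N1 and the cyano group.

The cyclopropyl reaction is drawn as `[CH2:4]=[N+:9]=[N-:3].C[C:6](C)=[N:1]C1CC1>>C[C:6]1(C)[CH2:4][N:9]=[N:3][N:1]1C1CC1`, and its cyanomethyl counterpart as `[CH2:4]=[N+:9]=[N-:3].C[C:6](C)=[N:1]CC#N>>C[C:6]1(C)[CH2:4][N:9]=[N:3][N:1]1CC#N`. Reading these drawings forward, two bonds form: the methylene end C4 bonds to C6, and the terminal nitrogen N3 bonds to N1. C4-N9 drops to a single bond, and C6-N1 drops to a single bond. The reacting atoms form a ring of five atoms at the transition state. N1 is an atom that gains a bond, and the varied group stands directly on it. C6, the other atom of the new ring's imine side, is one bond away from N1.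

What does the exchange of groups do to the barrier? At the transition state, how far has each new bond come, what charge sits on N1, and how evenly do the two bonds change? And where does each step end?

The barrier comes first. Here the level is ωB97M-V/def2-TZVP//B3LYP-D3(BJ)/def2-SVP in the gas phase, energies are told in electronic energy and a barrier is measured from the separated molecules, save where something else is named. In the calculation, going from the cyclopropyl member to the cyanomethyl member lowers the barrier in electronic energy above the separated molecules at ωB97M-V/def2-TZVP//B3LYP-D3(BJ)/def2-SVP in the gas phase by 4.5 kcal/mol, from 22.6 kcal/mol to 18.1 kcal/mol.

Now the two transition states, taken in turn. By bond order is meant the Wiberg bond order in the IAO basis, by charge the IAO charge, at B3LYP-D3(BJ)/def2-SVP. The group stands on N1. The bond to ask about next is N3-N1, the new bond at that atom, and the bond to hold beside it is C4-C6. Which of the two has come further in each member? C4-C6 is further along than N3-N1 at the transition state of the cyclopropyl member, and C4-C6 is further along than N3-N1 at the transition state of the cyanomethyl member.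

How evenly do the two bonds change? The optimised structures show a synchronicity of 0.73 at the transition state of the cyclopropyl member and a synchronicity of 0.68 at the transition state of the cyanomethyl member. What charge sits on N1, the atom that carries the varied group? The calculation has N1 with a charge of -0.34 e at the transition state of the cyclopropyl member and N1 with a charge of -0.36 e at the transition state of the cyanomethyl member. For the forming bonds as a pair and the remaining reacting atoms, the two members are about the same in the mean share of their change in bond order that the two forming bonds have made, the charge on C4, the charge on N3 and the charge on C6, all at the transition state. As for the place of the saddle point along the path, the transition state is early in both members.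

Each step ends in a five-membered ring, `CC1(C)CN=NN1C1CC1` in one case and `CC1(C)CN=NN1CC#N` in the other. Setting the two ends side by side, the reaction energy in electronic energy between the separate, relaxed molecules of the two sides at ωB97M-V/def2-TZVP//B3LYP-D3(BJ)/def2-SVP in the gas phase for the cyclopropyl member, -27.3 kcal/mol, is lower than that for the cyanomethyl member, -25.9 kcal/mol. A second pair of barriers stands beside the first: the barrier in electronic energy above the separated molecules at B3LYP-D3(BJ)/def2-SVP in the gas phase for the cyanomethyl member, 14.7 kcal/mol, is lower than that for the cyclopropyl member, 19.7 kcal/mol.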